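Which bond has to break here, and which bonds have to be made? Start with the reaction as drawn: `C[C:9]1(C)[O:2][CH:6]=[C:4]1c1cccc(C(F)(F)F)c1>>C[C:9](C)=[C:4](c1cccc(C(F)(F)F)c1)[CH:6]=[O:2]`. Put your finger on O2-C9: that is the bond that breaks.

The step drawn here, read from left to right, is a four-electron ring opening of a 2H-oxete.

Now take the reactant on its own, `C[C:9]1(C)[O:2][CH:6]=[C:4]1c1cccc(C(F)(F)F)c1`. What does it hold? A four-membered ring of one oxygen and three carbons. Go round that ring with the labels. O2 is joined to C9 and to C6, C6 carries a double bond to C4, and C4 is joined by a single bond to C9, which brings you back to where you began.

What sits on these atoms? C9 bears two methyl groups, so it carries no hydrogen. C6 bears one hydrogen. C4 bears a phenyl ring, and that phenyl ring has a trifluoromethyl group meta to the point of attachment. O2 bears nothing beyond its two ring bonds.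

Now go to the other end, `C[C:9](C)=[C:4]([CH:6]=[O:2])c1cccc(C(F)(F)F)c1`. What has become of the ring? It is gone, and you have an open chain. C9, still with its two methyl groups, is doubly bonded to C4. C4 still holds the substituted phenyl ring and is singly bonded to C6. C6, still with its hydrogen, is doubly bonded to O2, so the end of the chain is an aldehyde group.

Read the drawing bond by bond. O2-C9 breaks. O2-C6 rises to a double bond. C4-C9 rises to a double bond. C6-C4 drops to a single bond.

Is any pair of atoms joined in the product that was unjoined in the reactant? None is: both double bonds of the product's chain stand on pairs that were already neighbours in the ring. Nothing enters and nothing leaves, and the two structures hold the same atoms. So the breaking bond runs from the oxygen to the carbon with the two methyl groups, and the phenyl ring stands on the neighbouring ring carbon, C4.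

Energies are electronic, at B3LYP-D3(BJ)/def2-SVP in the gas phase, counted from the minimum at the reactant end of the path; how far a bond has come means the share made of its change in Wiberg bond order between the path's two ends. 24.2 kcal/mol is the barrier, -18.6 kcal/mol the reaction energy. At the saddle point O2-C9 measures 2.09 Å (bond order 0.40). The breaking bond has come 59% of its way at the saddle point; the 237 steps of its class computed alike show a median of 49%, eight of ten between 45% and 58%: this step lies at the upper edge of that span, within a point of its end. Of these steps the half with a reaction energy of -27.4 kcal/mol or under has its saddle points at a median of 48%, the other half at 51%: 3 points apart, the more downhill half the less far along, but step by step the tie is weak (a correlation of +0.34 between reaction energy and progress; under +0.50): in this class the two halves do not part clearly; this step is of the less downhill half. Three classes, computed alike and ordered by their median reaction energies, each with that median and, behind it, the median of how far the bonds have come at its saddle points: an addition of a singlet carbene to an alkyne (a cyclopropene forms), 207 steps: -55.8 kcal/mol, 27%; this step's class, 237 steps: -27.4 kcal/mol, 49%; an ester pyrolysis (syn elimination of an acid from a carboxylic or carbonic ester), 220 steps: +8.8 kcal/mol, 53%. On a next step of this step's class allow for 9 points to either side of the class's median: eight of ten or more of its steps lie within that.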